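`CC[c:6]1nc[cH:8][n:9][n:4]1.CC(C)(C=O)[C:3]#[CH:1]`

I start with the drawing. An ethyl group sits on C6. C8 carries a hydrogen. C6 is bonded to N4 and C8 to N9, and N4 and N9 are neighbours in the six-membered ring. On the other molecule, C1 is the alkyne end with its hydrogen. C3 carries a carbon that bears two methyl groups and an aldehyde group.

The reaction as drawn is `CC[c:6]1nc[cH:8][n:9][n:4]1.CC(C)(C=O)[C:3]#[CH:1]>>CC[c:6]1nc[cH:8][c:3](C(C)(C)C=O)[cH:1]1.[N:9]#[N:4]`. C6-C1 and C8-C3 form. C6-N4 and N9-C8 break. N4 and N9 leave as dinitrogen.

The step drawn here, read from left to right, is a Diels-Alder reaction of a triazine or pyridazine with an alkyne in which dinitrogen leaves in the same kinetic step. From the saddle point the path followed at this level leads down to the aromatic ring and dinitrogen and passes the bicyclic adduct's geometry without stopping at a minimum.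

I have one saddle point and several questions. How high is it? Which kind of energy do I mean when I say barrier? From which zero do I count? I fix my reference now, before any number.

The level is ωB97M-V/def2-TZVP//B3LYP-D3(BJ)/def2-SVP in the gas phase, the energies are given in electronic energy and a barrier is counted from the separated molecules, unless something else is named. The calculation gives a 22.6 kcal/mol barrier at ωB97M-V/def2-TZVP//B3LYP-D3(BJ)/def2-SVP in the gas phase, in electronic energy, above the separated molecules.

I go through the kinds of energy one at a time. With zero-point energy I write down a 23.4 kcal/mol barrier at ωB97M-V/def2-TZVP//B3LYP-D3(BJ)/def2-SVP in the gas phase, in electronic energy with zero-point energy, above the separated molecules. Enthalpy brings a 22.8 kcal/mol barrier at ωB97M-V/def2-TZVP//B3LYP-D3(BJ)/def2-SVP in the gas phase, in enthalpy, above the separated molecules. Free energy in its harmonic form brings a 37.4 kcal/mol barrier at ωB97M-V/def2-TZVP//B3LYP-D3(BJ)/def2-SVP in the gas phase, in free energy (harmonic, 1 atm), above the separated molecules.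

The treatment after Grimme places each vibration's entropy between that of a harmonic oscillator and that of a free rotor, the softer vibrations nearer the rotor, while zero-point energy and enthalpy stay harmonic. With that treatment I note a 37.8 kcal/mol barrier at ωB97M-V/def2-TZVP//B3LYP-D3(BJ)/def2-SVP in the gas phase, in free energy (low modes after Grimme, 1 atm), above the separated molecules.

The standard state is my last switch. The harmonic treatment then brings a 35.5 kcal/mol barrier at ωB97M-V/def2-TZVP//B3LYP-D3(BJ)/def2-SVP in the gas phase, in free energy (harmonic, 1 M), above the separated molecules. The treatment after Grimme brings a 35.9 kcal/mol barrier at ωB97M-V/def2-TZVP//B3LYP-D3(BJ)/def2-SVP in the gas phase, in free energy (low modes after Grimme, 1 M), above the separated molecules.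

Next, the zero. How far apart do the two possible zeros lie? Counted from the complex of the two partners the barrier in electronic energy at B3LYP-D3(BJ)/def2-SVP in the gas phase is 6.5 kcal/mol higher than counted from the separated molecules. One caution: in a basis of this size each partner borrows the other's basis functions once the two are close, which lowers the complex and the transition state by a few kcal/mol against the separated molecules (basis-set superposition).

The same saddle point carries a 27.3 kcal/mol barrier at ωB97M-V/def2-TZVP//B3LYP-D3(BJ)/def2-SVP in the gas phase, in electronic energy, above the complex of the two partners. Beside it stands a 29.7 kcal/mol barrier at ωB97M-V/def2-TZVP//B3LYP-D3(BJ)/def2-SVP in the gas phase, in free energy (low modes after Grimme, 1 atm), above the complex of the two partners.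

Where does the step lead? It ends at `CCc1cc(C(C)(C)C=O)ccn1` and `N#N`. The step has a -94.5 kcal/mol reaction energy at B3LYP-D3(BJ)/def2-SVP in the gas phase, in electronic energy, between the minima at the two ends of the path. It also has a -97.1 kcal/mol reaction energy at ωB97M-V/def2-TZVP//B3LYP-D3(BJ)/def2-SVP in the gas phase, in electronic energy, between the minima at the two ends of the path.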